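The step is drawn as `N[c:8]1[nH][cH:4][cH:9][cH:3]1>>N[C@:8]12N[C@H:4]1[CH:9]=[CH:3]2`. On the left stands a pyrrole: C8 carries an amino group, C3, C9 and C4 each carry one hydrogen, and the ring nitrogen, with a hydrogen of its own, lies between C8 and C4.

A class means here the same pattern of bonds that form, break or change their order, between the same elements; its members are steps of two public data sets, computed anew.

The five ring atoms of the reactant run from C8 through the nitrogen to C4, then on through C9 and C3 and back to C8. C8 and C4 are both bonded to that nitrogen and have no bond to each other. Written with localised double bonds, the reactant has one double bond at C8-C3, a second at C9-C4 and a single bond at C3-C9. Between the two ring carbons that flank the nitrogen, the new bond C8-C4 forms. C8-C3 drops to a single bond, C9-C4 drops to a single bond, and C3-C9 rises to a double bond. As drawn, the two bonds from the ring nitrogen to C8 and C4 remain single bonds on both sides of the arrow, and each hydrogen and the amino group stay on the atoms that carry them in the reactant. The product, `N[C@@:8]12[CH:3]=[CH:9][C@@H:4]1N2`, is bicyclic: a three-membered ring of C8, C4 and the nitrogen shares the new bond with a four-membered ring of C8, C4, C9 and C3. C8 now bears four single bonds, one of them to the amino group, and C4 bears four single bonds, one of them to its hydrogen; both are drawn as stereocentres.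

Geometries from B3LYP-D3(BJ)/def2-SVP; on them electronic energies in the gas phase, barriers from the minimum at the reactant end of the path.

-1.0 kcal/mol: by so much this step's barrier moves from M06-2X/def2-TZVP, 91.7 kcal/mol, to ωB97M-V/def2-TZVP, 90.7 kcal/mol.

Over 60 steps of the class, computed alike, that change has a median of -1.2 kcal/mol; its middle eight tenths run from -1.9 kcal/mol to -0.7 kcal/mol: this step lies inside that span.

In eight of ten or more of these steps the class's median, added to the barrier at M06-2X/def2-TZVP, gave the barrier at ωB97M-V/def2-TZVP to within 0.7 kcal/mol: on a next step of the class computed alike allow for that much.

This step's own sum, 90.5 kcal/mol, misses its barrier at ωB97M-V/def2-TZVP by 0.2 kcal/mol: within the allowance; without the median added the miss is 1.0 kcal/mol; this step is one of the 60 steps counted.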